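I read the drawing first: `[CH:8]#[N+:2][S-:1].c1cc([C:7]2=[CH:4]CCC2)ccn1>>c1cc([C@:7]23CCC[C@H:4]2[CH:8]=[N:2][S:1]3)ccn1`. In `[CH:8]#[N+:2][S-:1]`, C8 carries one hydrogen, N2 the positive charge and S1 the negative charge. In `[CH:4]1=[C:7](c2ccncc2)CCC1`, C7 carries the pyridine ring and C4 carries one hydrogen. The double bond sits in a five-membered carbon ring. Two bonds must form: C8-C4 and S1-C7. C4-C7 drops to a single bond, and N2-C8 drops from a triple to a double bond. The product holds a new five-membered ring, fused to the old one.

The step drawn here, read from left to right, is a 1,3-dipolar cycloaddition of a nitrile sulfide to an alkene.

What should this step cost? From the structures one would expect an easy addition, since a fragile dipole of high energy should have a small frontier-orbital gap. The forecaster reasoned that the loss of the dipole's charge separation would pull the reaction strongly downhill. The forecaster thought that two strong sigma bonds would replace one carbon-carbon pi bond and one weak pi bond of the dipole. The forecaster expected the lost conjugation between the alkene and the pyridine ring to raise the barrier somewhat. It expected that same loss to reduce the energy released slightly.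

Now I need numbers. What follows is electronic energy at ωB97M-V/def2-TZVP on geometries from B3LYP-D3(BJ)/def2-SVP in the gas phase wherever nothing else is named, with each barrier counted from the separated molecules. The calculation finds a barrier in electronic energy above the separated molecules at ωB97M-V/def2-TZVP//B3LYP-D3(BJ)/def2-SVP in the gas phase that comes to 8.3 kcal/mol. The blind forecast of 16.0 kcal/mol for the barrier in electronic energy above the separated molecules at ωB97M-V/def2-TZVP//B3LYP-D3(BJ)/def2-SVP in the gas phase was 7.7 kcal/mol too high.

I will walk through the kinds of energy one at a time. Zero-point energy is my first correction. That leaves a barrier in electronic energy with zero-point energy above the separated molecules at ωB97M-V/def2-TZVP//B3LYP-D3(BJ)/def2-SVP in the gas phase that comes to 9.5 kcal/mol. Enthalpy is my second correction. I write down a barrier in enthalpy above the separated molecules at ωB97M-V/def2-TZVP//B3LYP-D3(BJ)/def2-SVP in the gas phase that comes to 8.7 kcal/mol. Free energy comes third, and I begin with purely harmonic vibrations. I now have a barrier in free energy (harmonic, 1 atm) above the separated molecules at ωB97M-V/def2-TZVP//B3LYP-D3(BJ)/def2-SVP in the gas phase that comes to 20.8 kcal/mol.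

Next I treat the soft vibrations differently. The treatment of low modes after Grimme places each vibration's entropy between that of a harmonic oscillator and that of a free rotor, the softer the vibration the closer to the rotor, while zero-point energy and enthalpy stay harmonic. This treatment brings a barrier in free energy (low modes after Grimme, 1 atm) above the separated molecules at ωB97M-V/def2-TZVP//B3LYP-D3(BJ)/def2-SVP in the gas phase that comes to 21.3 kcal/mol.

The standard state is the last thing I change. The harmonic treatment then has a barrier in free energy (harmonic, 1 M) above the separated molecules at ωB97M-V/def2-TZVP//B3LYP-D3(BJ)/def2-SVP in the gas phase that comes to 18.9 kcal/mol. The Grimme treatment has a barrier in free energy (low modes after Grimme, 1 M) above the separated molecules at ωB97M-V/def2-TZVP//B3LYP-D3(BJ)/def2-SVP in the gas phase that comes to 19.4 kcal/mol.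

Up to now I have counted from the separated molecules. The two partners also form a complex, and I can start the count there instead. Counted that way, I read a barrier in electronic energy above the complex of the two partners at ωB97M-V/def2-TZVP//B3LYP-D3(BJ)/def2-SVP in the gas phase that comes to 15.6 kcal/mol. The same start gives a barrier in free energy (harmonic, 1 M) above the complex of the two partners at ωB97M-V/def2-TZVP//B3LYP-D3(BJ)/def2-SVP in the gas phase that comes to 18.5 kcal/mol.

Where does the step lead? The reaction has a reaction energy of -51.1 kcal/mol in electronic energy between the separate, relaxed molecules of the two sides at ωB97M-V/def2-TZVP//B3LYP-D3(BJ)/def2-SVP in the gas phase. The blind forecast of -44.0 kcal/mol for the reaction energy in electronic energy between the separate, relaxed molecules of the two sides at ωB97M-V/def2-TZVP//B3LYP-D3(BJ)/def2-SVP in the gas phase was 7.1 kcal/mol too high. The path has a reaction energy of -43.8 kcal/mol in electronic energy between the minima at the two ends of the path at ωB97M-V/def2-TZVP//B3LYP-D3(BJ)/def2-SVP in the gas phase. The path also has a reaction energy of -35.1 kcal/mol in electronic energy between the minima at the two ends of the path at B3LYP-D3(BJ)/def2-SVP in the gas phase.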